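I start where the forecaster started, with `C([N:3]1C[C@H]2CC[C@@H]1C[C@H]2c1cnc(Cl)cc1)CC[CH2:6][Br:8]>>C1[C@@H](c2cnc(cc2)Cl)[C@H]2C[N+:3]3([CH2:6]CCC3)[C@@H]1CC2.[Br-:8]`. The forecaster reasoned that the lone pair on N3 should attack C6 from the back side while bromide leaves. As drawn, the step is a ring closure in which an amine expels bromide from its own chain.

I read the drawing myself. N3 sits in the bridged ring system and carries a chain of four carbons. The chain ends at C6, which bears Br8. N3-C6 forms. C6-Br8 breaks. In the product N3 carries a positive charge and Br8 stands apart as bromide.

Now the height. The forecaster reasoned that nothing would stabilise the growing charge separation in the gas phase, so the barrier should stay up. It reasoned that the tether should cost little in electronic terms. It expected the departing bromide to stay close to the developing cation and gain electrostatic attraction. A trialkyl nitrogen should also be a better donor than ammonia-like amines. Against that, the cage around the nitrogen should cost something on quaternisation. The forecaster thought the closure would bend the angle at C6 somewhat.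

Now the shape. The forecaster pictured a late, ion-pair-like saddle point. It expected the carbon-bromine bond to be greatly stretched and N3-C6 to be fairly close to its final length.

Time to check each item. Energies and coordinates come from a neural network potential named OrbMol v2. The measure is gas-phase electronic energy, from the reactant-side minimum.

The height comes first. The climb comes out as a 24.5 kcal/mol barrier. The blind guess of 23.0 kcal/mol for the barrier was 1.5 kcal/mol too low. I note the balance of the step too: the calculation finds a reaction energy of 0.4 kcal/mol between the two end minima, where the products remain together as an ion pair. The path was traced from a single initial conformer.

Next, the bond to bromine. The optimised structures have C6-Br8 of length 1.95 Å at the reactant end and C6-Br8 at 2.50 Å at the saddle. The guess of 2.55 Å for C6-Br8 proved 0.05 Å too long.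

How far have the two bonds changed? The bond orders are of Wiberg's kind, computed with GFN2-xTB. The saddle point shows a C6-Br8 bond order of 0.53 at the saddle point and an N3-C6 bond order of 0.36.

One distance remains, for the new bond. I read N3-C6 at 1.51 Å at the path's product end and N3-C6 at 1.99 Å at the saddle. The guess of 2.05 Å for N3-C6 ended up 0.06 Å too long. The potential was trained to match ωB97M-V with def2-TZVPD. The uphill reaction energy belongs to the gas phase. A polar solvent stabilises the ammonium and bromide ions, and there such a ring closure runs downhill.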